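Trust the drawing and nothing else for now: `N#Cc1ccc([C:7]2=[CH:3][C@H:2]3O[C@@H:5]2[CH:1]=[CH:9]3)cc1>>N#Cc1ccc(-[c:7]2[cH:3][cH:2]o[cH:5]2)cc1.[CH:9]#[CH:1]`. The ring atoms C2 and C5 are the two bridgeheads, and the oxygen links them. C5 stands next to C7, and C7 bears the cyanophenyl group. C2 stands next to C3, and C3 bears a hydrogen alone. C7 and C3 share one ring double bond; C1 and C9 share the other, and both of these carbons carry hydrogen only. The aryl group thus sits on a ring carbon next to a bridgehead and is attached to neither breaking bond. Two bonds break, C2-C9 and C5-C1. C1 and C9 leave as the alkyne, and the ring of C2, C3, C7, C5 and the oxygen remains as the furan. The step drawn here, read from left to right, is a retro-Diels-Alder loss of an alkyne from a 7-oxanorbornadiene to a furan.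

From these structures the forecaster reasoned that both bonds would break in a single pericyclic event. It expected one continuous stage through a single transition state. The forecaster assumed that the cyano group would be too remote to alter the timing; it reasoned that the two bonds would lengthen together. The forecaster argued that the forming furan would put the transition state somewhat before the midpoint; it also argued that the bridge bonds would need to stretch considerably before that gain was felt. It concluded that the transition state would be central. The forecaster reasoned that the barrier would be the price of stretching two strong carbon-carbon single bonds.

Now the calculation. Unless something else is named, an energy here is an electronic energy at B3LYP-D3(BJ)/def2-SVP in the gas phase, and a barrier is counted from the minimum at the reactant end of the path. The bond orders are of Wiberg's kind, in the IAO basis and the charges are IAO charges.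

How long are C2-C9 and C5-C1 at the start of the count? At 3% of the stretch of the path in which the bonds change the electronic energy at B3LYP-D3(BJ)/def2-SVP in the gas phase is 5.9 kcal/mol above the minimum at the reactant end of the path, with C2-C9 at 1.72 Å (bond order 0.89), C5-C1 at 1.62 Å (0.92).

Where along that stretch does the transition state lie? The transition state comes at 52% of the stretch of the path in which the bonds change. The blind forecast that the transition state would be central holds: judged by how far the bond changes have come, the transition state is central.

How high does it stand? The calculation gives a barrier in electronic energy above the minimum at the reactant end of the path at B3LYP-D3(BJ)/def2-SVP in the gas phase that comes to 36.8 kcal/mol. Beside that stands a barrier in electronic energy above the minimum at the reactant end of the path at ωB97M-V/def2-TZVP//B3LYP-D3(BJ)/def2-SVP in the gas phase that comes to 41.5 kcal/mol. The blind forecast of 32.0 kcal/mol for the barrier in electronic energy above the minimum at the reactant end of the path at B3LYP-D3(BJ)/def2-SVP in the gas phase lies 4.8 kcal/mol under the calculated value.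

Do C2-C9 and C5-C1 change together, or one behind the other? C2-C9 is half changed at 43% of the stretch of the path in which the bonds change, and C5-C1 is half changed at 48% of that stretch. The blind forecast that the two bonds would change together along the path is left without a verdict here.

And the shape of the path? The forecast that the path would run in one stage holds: along the path the bonds change in one stage.

What remains of C2-C9 and C5-C1 at the far edge of the stretch? At 99% of the stretch of the path in which the bonds change the electronic energy at B3LYP-D3(BJ)/def2-SVP in the gas phase is 21.1 kcal/mol above the minimum at the reactant end of the path, with C2-C9 at 2.67 Å (bond order 0.05), C5-C1 at 2.59 Å (0.05). At 99% of that stretch the path is not yet at its end: the energy there lies 9.6 kcal/mol above the minimum at the product end of the path. The step has a reaction energy in electronic energy between the minima at the two ends of the path at B3LYP-D3(BJ)/def2-SVP in the gas phase that comes to 11.5 kcal/mol.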